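`CS[C:8]1=[C:10](C)[C@:2]2(F)[C:9](=O)[O:1][C@H:4]1[CH:6]=[CH:5]2`

C2-C9 and C4-O1 are the two bonds that break in `CS[C:8]1=[C:10](C)[C@:2]2(F)[C:9](=O)[O:1][C@H:4]1[CH:6]=[CH:5]2>>O=[C:9]=[O:1].CS[c:8]1[cH:4][cH:6][cH:5][c:2](F)[c:10]1C`. As drawn, from left to right, this step is a retro-Diels-Alder loss of carbon dioxide from the bicyclic adduct of a 2-pyrone and an alkyne.

What is the molecule on the left? It is a bicycle with C2 and C4 as its bridgeheads. Three bridges of two atoms each link them: C10 and C8, joined by a double bond; C5 and C6, also joined by a double bond; and C9 and O1, a carbonyl carbon bonded to a ring oxygen.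

What sits at these atoms? C2 carries fluorine, C4 a hydrogen, C10 a methyl group and C8 a methylsulfanyl group.

What stands on the right? There are two molecules. C9, O1 and the carbonyl oxygen make up carbon dioxide, and O1-C9 rises to a double bond. The other product is a substituted benzene, whose ring runs through C2, C10, C8, C4, C6 and C5 in that order.

Which bonds are new? No bond on the right joins atoms that were apart on the left. C5-C6 and C10-C8, drawn double on the left, are bonds of the benzene ring on the right. C2-C5, C2-C10, C4-C6 and C4-C8, drawn single on the left, gain double-bond character.

A reaction energy is the difference between the separate, relaxed molecules of the two sides; both levels are run on one set of geometries, from B3LYP-D3(BJ)/def2-SVP; the comparison is of electronic energies in the gas phase. From B3LYP/def2-SVP to B3LYP-D3(BJ)/def2-SVP this step's reaction energy goes from -53.9 kcal/mol to -48.4 kcal/mol: a shift of +5.5 kcal/mol. For this class (367 counted steps), the same change of level shifts the reaction energy by +5.7 kcal/mol in the median, by +5.4 kcal/mol to +6.4 kcal/mol in eight of ten; this step, one of those counted, lies inside that span. On a further step of the class, add 5.7 kcal/mol to the value at B3LYP/def2-SVP, and the result estimates its reaction energy at B3LYP-D3(BJ)/def2-SVP, with a margin of 0.7 kcal/mol, as far as that span reaches from the median; it is the shift's spread that the margin measures: how near either level comes to the true value is another matter. For this step the rule yields -53.9 kcal/mol plus 5.7 kcal/mol, that is -48.2 kcal/mol; the calculation at B3LYP-D3(BJ)/def2-SVP has -48.4 kcal/mol; 0.2 kcal/mol apart, inside the margin.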